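In `N#C[C:3]1=[CH:6][CH2:5][CH2:8]1>>N#C[C:3]([CH:6]=[CH2:5])=[CH2:8]`, the cyano group stands on C3 and is the one group other than hydrogen on the ring. C3 carries no hydrogen of its own. Its neighbours in the ring are C6, joined to it by the double bond, and C8, joined to it by a single bond. C6 bears one hydrogen, while C5 and C8 are both methylene carbons, linked to each other by a single bond.

The reactant is a cyclobutene: a ring of four carbons with one double bond. C5-C8 is the ring bond that shares no atom with that double bond. Its two ends are not alike: C8 is attached to C3, the carbon with the cyano group, and C5 is attached to C6, the carbon with the hydrogen.

On the product side the ring is gone. The chain now runs C8, C3, C6, C5, with a double bond at each end, and the two methylene carbons are its terminal carbons. The cyano group stays on C3, now an inner carbon of the diene. Counting hydrogens atom by atom gives one tally on both sides: none on C3, one on C6, two each on C5 and C8, so no hydrogen moves. The cyano group is drawn alike in both structures.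

That leaves a short list of changes. C5-C8 breaks, and no bond forms between atoms that were unconnected in the reactant. C5-C6 rises to a double bond, C3-C8 rises to a double bond, and C6-C3 drops to a single bond. The step is therefore a ring opening that turns one molecule into an isomer of it.

Each number in a solvent rests on single points at the gas-phase geometries, in electronic energy at B3LYP-D3(BJ)/def2-SVP, and is set against the gas phase; the barrier is counted from the minimum at the reactant end of the path; up to 0.5 kcal/mol counts as about the same.

For this ring opening the calculation finds a barrier of 35.7 kcal/mol in the gas phase.

With the conductor-like model, acetonitrile lowers the barrier by 0.6 kcal/mol; toluene lowers it by 0.3 kcal/mol: the second counts as about the same as in the gas phase.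

With SMD, acetonitrile raises the barrier by 0.4 kcal/mol; toluene raises it by 0.9 kcal/mol: the first counts as about the same as in the gas phase.

Between the conductor-like model and SMD the barrier differs most for toluene: by 1.2 kcal/mol, SMD's being the higher.

The charges are IAO charges.

The labelled atoms are C3, C6, C5 and C8, the carbons of the ring as drawn in the reactant; at them C5-C8 breaks, C5-C6 and C3-C8 rise to double bonds, and C6-C3 drops to a single bond.

The labelled atoms bear about as much charge, whatever its sign, at the transition state as at the reactant end of the path.

Of every 100 steps computed alike whose labelled atoms bear about as much charge, signs aside, at the transition state, acetonitrile in the conductor-like model lowers the barrier in 48, leaves it about the same in 35 and raises it in 17: this step is one of the 48 with the lower barrier; in SMD acetonitrile leaves this step's barrier about the same.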